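A: The bonds in `C[N+:3]([CH-:2][C:5](C1CCCC1)=[CH2:8])=[CH2:6]>>C[N:3]1[CH:2]=[C:5](C2CCCC2)[CH2:8][CH2:6]1`: C6-C8 forms, and no bond breaks.

B: And the double bonds of the drawing?

A: N3-C6 drops to a single bond, C5-C8 drops to a single bond, and C2-C5 rises to a double bond.

B: What sits on these atoms?

A: C6 and C8 are both methylene ends. N3 carries a methyl group and the formal positive charge. C2 carries one hydrogen and the formal negative charge. C5 carries the cyclopentyl group.

B: And the product as drawn?

A: It is a five-membered ring containing the nitrogen, with no formal charges left.

B: Give the step its name, then.

A: As drawn, from left to right, this step is a 1,5-electrocyclisation of a C-vinyl azomethine ylide.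

B: The two methylene ends have to find each other. How close are C6 and C8 at the transition state?

A: The optimised structure has a C6-C8 distance of 2.48 Å at the transition state, set against a C6-C8 distance of 1.54 Å at the product end of the path.

B: We need a yardstick for the bonds. By bond order is meant the Wiberg bond order in the IAO basis, by charge the IAO charge, at B3LYP-D3(BJ)/def2-SVP. How far has the new bond come?

A: C6-C8 stands at 31% of its change in bond order at the transition state, with a C6-C8 bond order of 0.43.

B: And the three bonds around it, whose drawn orders change?

A: That saddle point has a C2-C5 bond order of 1.47, an N3-C6 bond order of 1.30 and a C5-C8 bond order of 1.43.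

B: Where does this place the transition state between the two ends of the path?

A: The transition state is early, and along the path the bonds change in one stage.

B: Both carbons of the new bond are methylene ends. What charges do they bear as they meet?

A: The reactant has a charge of -0.34 e on C6 at the reactant end of the path and a charge of -0.38 e on C8. The saddle point has a charge of -0.27 e on C6 at the transition state and a charge of -0.36 e on C8.

B: Now the energy. How high is the climb?

A: For the convention, what follows is electronic energy at ωB97M-V/def2-TZVP on geometries from B3LYP-D3(BJ)/def2-SVP in the gas phase wherever nothing else is named, with each barrier counted from the reactant at its lowest located minimum. The calculation arrives at a barrier of 9.1 kcal/mol in electronic energy above the reactant at its lowest located minimum at ωB97M-V/def2-TZVP//B3LYP-D3(BJ)/def2-SVP in the gas phase.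

B: Does a continuum of acetonitrile move that?

A: Going from the gas phase to the SMD (solvation model based on density) continuum model of acetonitrile at B3LYP-D3(BJ)/def2-SVP, in electronic energy, moves the barrier, counted from the reactant at its lowest located minimum, by 0.1 kcal/mol, which counts as about the same.

B: And where does the step end?

A: It ends at a -46.4 kcal/mol reaction energy in electronic energy between the separate, relaxed molecules of the two sides at ωB97M-V/def2-TZVP//B3LYP-D3(BJ)/def2-SVP in the gas phase.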